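In `O[CH:3]([NH2:2])[CH2:9][CH:5]=[CH2:8]>>[H]/[N:2]=[CH:3]\O.[CH3:8][CH:5]=[CH2:9]`, what has to happen to C8-H2, N2-H2 and C3-C9?

The class of this step gathers steps that start from one molecule, drawn from two public data sets and recomputed alike, in each of which, as here, a carbon-hydrogen bond forms, a carbon-carbon bond breaks, a hydrogen-nitrogen bond breaks, a carbon-carbon single bond becomes a double bond, a carbon-nitrogen single bond becomes a double bond and a carbon-carbon double bond becomes a single bond. In the steps of one class the same bonds change and the same ones share an atom; the members have at most 10 non-hydrogen atoms.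

C8-H2 forms, N2-H2 breaks and C3-C9 breaks, so H2 passes from nitrogen to the terminal carbon C8. The reactant, `[CH2:8]=[CH:5][CH2:9][CH:3]([NH2:2])O`, is a single neutral molecule built on a chain of four carbons that runs C3, C9, C5, C8. C3 bears a hydroxyl group, the amino group of N2 and one hydrogen, and its fourth bond goes to the methylene carbon C9. N2 carries H2 and one further hydrogen. C9 is joined to C5, and C5 carries one hydrogen and a double bond to the methylene end C8. At the saddle point the reacting atoms form a ring of six atoms: H2, N2, C3, C9, C5 and C8. The step yields two molecules. In `[H]/[N:2]=[CH:3]\O`, N2 is doubly bonded to C3 and bears a single hydrogen. The other product is propene, `[CH2:9]=[CH:5][CH3:8]`, where the double bond now lies on C5-C9, C8-C5 is a single bond, and C8 is a methyl carbon holding the former H2.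

Counted from the minimum at the reactant end of the path: electronic energies, gas phase, geometries from B3LYP-D3(BJ)/def2-SVP throughout. From M06-2X/def2-TZVP to ωB97M-V/def2-TZVP this step's barrier goes from 53.2 kcal/mol to 54.9 kcal/mol: by +1.7 kcal/mol. Eight of ten of the 62 steps of its class computed alike show a move between -0.2 kcal/mol and +2.1 kcal/mol, with a median of +1.4 kcal/mol: this step lies inside that span. Here the allowance outweighs the class's median move, +1.4 kcal/mol; take the barrier at M06-2X/def2-TZVP of a next step computed alike and add the median of its class; the barrier at ωB97M-V/def2-TZVP should lie within 1.6 kcal/mol of that: eight of ten or more of the counted steps lay inside. Left as it stands, this step's 53.2 kcal/mol at M06-2X/def2-TZVP lies 1.7 kcal/mol from its barrier at ωB97M-V/def2-TZVP; adding the median gives 54.6 kcal/mol and leaves 0.3 kcal/mol: within the allowance. This step belongs to the 62 steps counted.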